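`CC(C)(C)O[C:4]1=[CH:1][CH2:5][N:6]=[N:8][C@H:7]1C`

A tert-butoxy group sits on C4 and a methyl group on C7, two neighbouring ring carbons of the reactant, and the reaction as drawn is `CC(C)(C)O[C:4]1=[CH:1][CH2:5][N:6]=[N:8][C@H:7]1C>>CC(C)(C)O/[C:4](=[CH:7]\C)[CH:1]=[CH2:5].[N:8]#[N:6]`. As drawn, from left to right, this step is a retro-Diels-Alder loss of dinitrogen from a 3,6-dihydropyridazine to a diene. The reactant is a six-membered ring of four carbons and two nitrogens, and its ring atoms run C4, C1, C5, N6, N8, C7 and back to C4. C4 carries the oxygen of the tert-butoxy group and is joined to C1 by the ring's carbon-carbon double bond. C1 bears one hydrogen. C5 is a methylene carbon between C1 and N6. N6 and N8 are linked by the ring's nitrogen-nitrogen double bond. C7 bears one hydrogen and the methyl group, stands between N8 and C4, and is the stereocentre of the ring. The two bonds that break are C5-N6 and C7-N8, the two carbon-nitrogen bonds of the ring. Their loss opens the ring and sets N6 and N8 free as one molecule of dinitrogen, in which N6-N8 is a triple bond. Among the carbons, C7-C4 rises to a double bond, C1-C5 rises to a double bond, and C4-C1 drops to a single bond. The tert-butoxy group and the methyl group keep all their bonds. The product is an open-chain diene: C4 is an inner carbon bearing the tert-butoxy group, C5 is the methylene end, and C7 is the other end, bearing the methyl group and one hydrogen. The geometries come from B3LYP-D3(BJ)/def2-SVP; the barriers, electronic energies in the gas phase, count from the reactant at its lowest located minimum. The barrier of this step: 12.5 kcal/mol at M06-2X/def2-TZVP; 13.6 kcal/mol at ωB97M-V/def2-TZVP; the move, +1.1 kcal/mol. In its class, 326 steps computed alike, the same change comes to +1.1 kcal/mol in the median and to between +0.9 kcal/mol and +1.5 kcal/mol in eight of ten: this step lies inside that span. Add the class's median to a barrier at M06-2X/def2-TZVP: in eight of ten or more of these steps the sum lay within 0.4 kcal/mol of the barrier at ωB97M-V/def2-TZVP; on a next step of the class allow for as much. Tried on this step: 13.6 kcal/mol expected, 13.6 kcal/mol found at ωB97M-V/def2-TZVP: off by 0.0 kcal/mol, inside the allowance.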